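`CC(C)(C)[N+:2](=[CH2:7])[O-:9].Br[C:4]#[CH:8]`

Let me take this one slowly, starting from the ring. Five atoms take part: C7, N2 and O9 from one molecule, C4 and C8 from the other. At the saddle point the reacting atoms form a ring of five atoms, whichever way round the second molecule lies.

I write down the two molecules. The three-atom partner is `CC(C)(C)[N+:2](=[CH2:7])[O-:9]`. C7 is a methylene end, doubly bonded to N2. N2 carries the formal positive charge and the tert-butyl group. O9 carries the formal negative charge. The two-atom partner is `Br[C:4]#[CH:8]`. C4 bears the bromine, C8 bears a hydrogen, and a triple bond joins them.

Now the fork. The alkyne has two different ends, and the three-atom partner has two different ends as well. That leaves two ways to pair them.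

On the substituted carbon at carbon path, C7-C4 forms and O9-C8 forms. The product is `CC(C)(C)N1CC(Br)=CO1`, with the bromine on the ring carbon next to the methylene group.

On the substituted carbon at oxygen path, C7-C8 forms and O9-C4 forms. The product is `CC(C)(C)N1CC=C(Br)O1`, with the bromine on the ring carbon next to oxygen.

The rest is shared. C7-N2 drops to a single bond on both paths. The triple bond of the alkyne becomes the double bond of the ring. Both products are rings of five atoms.

What do I want to know? How long are the new bonds at each saddle point? Where along the path does each saddle point lie? How is the charge spread over the two alkyne carbons? How high is each barrier from the common zero?

I commit to geometry before anything else. I take the substituted carbon at carbon path. Its optimised saddle point has lengths of 2.18 Å for C7-C4 and 2.16 Å for O9-C8 at the transition state of the substituted carbon at carbon path.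

Next, the substituted carbon at oxygen path. Here the saddle point shows lengths of 2.23 Å for C7-C8 and 2.14 Å for O9-C4 at the transition state of the substituted carbon at oxygen path.

As for the position along the path, the transition state is early in both paths.

Now the charges. A word on terms: by bond order is meant the Wiberg bond order in the IAO basis, by charge the IAO charge, at B3LYP-D3(BJ)/def2-SVP. On the three-atom partner, the two paths are about the same in the charge on C7 and the charge on O9, all at the transition state. I leave those two atoms and look at the alkyne carbons, where the bromine changes its place in the ring.

With the bromine-bearing carbon bound toward C7, the calculation finds C4 with a charge of -0.22 e at the transition state of the substituted carbon at carbon path and C8 with a charge of -0.16 e.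

With the bromine-bearing carbon bound toward O9, I get C8 with a charge of -0.28 e at the transition state of the substituted carbon at oxygen path and C4 with a charge of -0.12 e.

I note which carbon is which in each pair and move on to energies. The convention comes in now: the level is ωB97M-V/def2-TZVP//B3LYP-D3(BJ)/def2-SVP in the gas phase and the energies are given in electronic energy, unless something else is named; a barrier is counted from the separated molecules.

Both paths start from the same two separated molecules. The zero is common, and the barriers can be set side by side directly. In the calculation, the barrier in electronic energy above the separated molecules at ωB97M-V/def2-TZVP//B3LYP-D3(BJ)/def2-SVP in the gas phase on the substituted carbon at oxygen path, 11.7 kcal/mol, and that on the substituted carbon at carbon path, 12.0 kcal/mol, are about the same.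

How do the two products compare in energy? For the two rings, the reaction energy in electronic energy between the separate, relaxed molecules of the two sides at ωB97M-V/def2-TZVP//B3LYP-D3(BJ)/def2-SVP in the gas phase on the substituted carbon at oxygen path, -54.6 kcal/mol, and that on the substituted carbon at carbon path, -54.2 kcal/mol, are about the same.

One more check on the barriers. What do they look like at the level of the geometries? There, the barrier in electronic energy above the separated molecules at B3LYP-D3(BJ)/def2-SVP in the gas phase on the substituted carbon at oxygen path, 7.3 kcal/mol, and that on the substituted carbon at carbon path, 7.0 kcal/mol, are about the same.

Back to the main question, the gap between the two saddle points. Computed from the common zero, the barrier in electronic energy above the separated molecules at ωB97M-V/def2-TZVP//B3LYP-D3(BJ)/def2-SVP in the gas phase of the substituted carbon at carbon path and that of the substituted carbon at oxygen path lie 0.3 kcal/mol apart, which counts as about the same.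

That leaves the verdict on the fork: the substituted carbon at oxygen path and the substituted carbon at carbon path lie too close to name a winner.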